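The step as drawn:
`[Rh+2:5]<-1<-2<-3<-4(<-[cH]5[cH]4[cH]3[cH]2[cH-]15)(<-[n:4]1c(=O)[nH]c(cc1-c1c(O)ccc[cH:3]1)-c1ccc(F)cc1)[O:6]C(=[O:2])C(C)(C)C>>[Rh+2:5]1<-2<-3<-4<-5(<-[cH]6[cH-]5[cH]4[cH]2[cH]36)(<-[n:4]2c(=O)[nH]c(-c3ccc(F)cc3)cc2-c2c(O)ccc[c:3]21)<-[O:6]=C([OH:2])C(C)(C)C`
Start at the far end, at the fluorine on a phenyl ring. That ring hangs on a pyrimidinone ring, and N4 of this ring sits between the ring carbonyl and a carbon carrying a phenol ring. The phenol ring has its hydroxyl on one side of the junction and C3, still holding H3, on the other. From N4 you step onto Rh5. An arrow in the drawing shows a ligand atom that lends electrons to the metal, and arrows from neighbouring carbons stand for one side-on hold. The ligands on Rh5 at the start include cyclopentadienyl and pivalate. Every carbon of the cyclopentadienyl ring carries a hydrogen, a tert-butyl group sits on the carboxylate carbon, O6 holds Rh5, and O2 is the outer oxygen. At the start C3 is within reach of Rh5, a contact that is not drawn. The start is the form with one arm of the carboxylate free, and the cost of getting there from the chelate is left out. The complex is a cation with one charge, computed without a counterion. The drawing shows a metalation of an aromatic carbon by rhodium, with the proton passed to a bound carboxylate. In the drawing Rh5-C3 and H3-O2 form while C3-H3 breaks. In the end form, Rh5, N4, the ring carbon carrying the phenol, the junction carbon and C3 make one ring, and the acid stays on Rh5 through O6. Energies and coordinates stem from OrbMol v2, a neural network potential.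

A forecaster was handed a note on the starting form, the drawing and the kind of step, and no number. The forecaster saw a compact, electron-poor cyclopentadienyl rhodium cation, with N4 holding the aryl ring where joining C3 to Rh5 made a metallacycle with little strain. Since C3 already touched Rh5 at the start, much of the cost of bringing the carbon to the metal looked paid, and a barrier counted from this pre-organised, weakly agostic minimum seemed likely to stay modest. The bare ring offered less electron density and less crowding than a fully methylated ring, which left the metal more electrophilic and C3-H3 well polarised, while the fairly basic pivalate had its free oxygen O2 placed to reach H3 after some twisting. The hydroxyl lay on the far side from C3 and mainly set the twist of the aryl ring, and flattening that twist against the pyrimidinone added a small penalty. For the product, the forecaster counted a strong metal-aryl bond, the acid held through O6 and a hydrogen bond from O2-H3 to the neighbouring pyrimidinone carbonyl, and foresaw a moderately downhill step. The saddle point was pictured as a fairly central proton transfer with the metal-carbon bond nearly formed.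

Now the calculation. OrbMol v2 approximates ωB97M-V/def2-TZVPD, and a small network taught at that level on similar steps corrected the electronic energies. The electronic energies contain no zero-point energy, and a hydrogen moves in this step. Barriers start from the starting minimum, as gas-phase electronic energy. From the first minimum the complex faces a climb of 3.1 kcal/mol to the saddle point. The barrier comes from a single starting conformer. For the barrier the forecast came to 12.0 kcal/mol, 8.9 kcal/mol too high. The second minimum sits 19.2 kcal/mol below the first. The guess for the end minus the start, -7.0 kcal/mol, ended up 12.2 kcal/mol too high.

On to the geometry, atom by atom. Rh5-C3 comes to 2.22 Å in the transition state, against 2.56 Å in the first minimum and 2.02 Å in the second minimum. The guess for Rh5-C3 in the transition structure, 2.20 Å, lay 0.02 Å too short. In the first minimum C3-H3 is 1.09 Å, at the transition state 1.27 Å. For C3-H3 in the transition structure the forecast was 1.33 Å, 0.06 Å too long. At the saddle point H3-O2 is 1.41 Å, in the second minimum 0.98 Å. The angle C3-H3-O2 is 158° in the transition structure. Rh5-O6 goes from 2.02 Å through 2.06 Å in the transition structure to 2.14 Å. The angle N4-Rh5-C3 passes from 77° in the transition structure to 78° in the second minimum, and the angle O6-Rh5-C3 is 102° in the transition structure.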